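Let's begin with what the forecaster could see, and what it could not. It saw no number of the calculation. All it had were the structures, the bonds that change and the question, and you have the same view here: `c1(O)c(c(c2c(c1CC=C(C)C)O[C@H](c1ccc(O)cc1O)C[C:8]2=[CH2:6])O)CC=C(C)C.[CH2:3][N:2](C)C>>[CH2:3]([CH2:6][C:8]1C[C@@H](c2ccc(cc2O)O)Oc2c(c(c(CC=C(C)C)c(c12)O)O)CC=C(C)C)[N:2](C)C`.

In kind, the step is an attack of a carbon radical at the unsubstituted end of a vinyl arene.

Read the drawing forward. C3 of the dimethylaminomethyl radical bonds to C6, the methylene carbon of the substrate, so C6-C3 forms. C6-C8, drawn double in the substrate, falls to a single bond, and C8 carries the unpaired electron in the product.

What would you reason from that alone? The forecaster reasoned that the new bond would leave the unpaired electron on a tertiary benzylic carbon, with spin spreading into the ring. It expected a strongly exothermic step and an early transition state, with the forming bond still long. The forecaster judged the attacking radical to be nucleophilic and the ring to be very electron-rich, so it expected little help from charge transfer. The forecaster thought that the loss of the pi bond should govern the barrier, offset by benzylic delocalisation. The forecaster pictured the radical bound to the large molecule by dispersion and by contact with a hydroxyl group. Part of that binding should be lost at the transition state, and that loss should raise the apparent barrier.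

Now to the calculation. Barriers start from the partners' complex, in gas-phase electronic energy. Both geometries and energies were taken from the neural network potential OrbMol v2.

How high is the climb? This addition has a barrier of 8.6 kcal/mol. The blind guess of 8.5 kcal/mol for the barrier turned out 0.1 kcal/mol too low. A single arrangement and conformer of the partners was followed, and a lower one is not ruled out.

And the energy of the step as a whole? Here the calculation finds a -14.9 kcal/mol reaction energy, from the first minimum to the last.

Next, look at the bonds, picture by picture. Take the alkene bond of the substrate: the optimised structures show C6-C8 of length 1.34 Å at the path's reactant end, then a C6-C8 distance of 1.37 Å at the saddle point, then a C6-C8 distance of 1.50 Å at the product end. What about the bond inside the radical? The computed structures have N2-C3 measuring 1.37 Å at the start of the path, then an N2-C3 distance of 1.38 Å at the transition state, then an N2-C3 distance of 1.45 Å at the path's end.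

And the new bond? The product has C6-C3 of length 1.56 Å at the path's end, and the saddle point shows C6-C3 measuring 2.23 Å at the transition state. The guess of 2.32 Å for C6-C3 turned out 0.09 Å too long. The potential approximates ωB97M-V/def2-TZVPD.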